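Start with what you can read off the structures, the groups on and next to the reacting atoms, in the reaction as drawn: `C[C:5](=O)[O:2]/[CH:7]=[CH:3]\[C:4](c1ccccn1)=[O:1]>>C[C:5](=O)[O:1]/[C:4](c1ccccn1)=[CH:3]\[CH:7]=[O:2]`. As drawn, from left to right, this step is a 1,5-shift of an acyl group between the two oxygens of an enol ester of a 1,3-dicarbonyl compound. What sits at C5? It is the carbonyl carbon of an acetyl group: it bears a methyl group and a doubly bonded oxygen that carries no label, and its third bond goes to O2. And O2? That oxygen links C5 to C7, one end of the carbon-carbon double bond C3-C7. C7 and C3 each bear one hydrogen. C3 is also bonded to C4, a ketone carbon with O1 doubly bonded to it. The third bond of C4 goes to a pyridine ring, at the ring carbon next to the ring nitrogen, and that nitrogen stands two bonds from C4. As drawn, O2 and C4 stand cis across C3-C7. Which bonds change? The new bond is O1-C5, and O2-C5 breaks, so the acetyl group passes from O2 to O1. What about the chain between the two oxygens? All four of its bonds change: O1-C4 drops to a single bond, C4-C3 rises to a double bond, C3-C7 drops to a single bond, and C7-O2 rises to a double bond. What is new in the product `C[C:5](=O)[O:1]/[C:4](=[CH:3]\[CH:7]=[O:2])c1ccccn1` is an aldehyde at C7, and C4 now bears the acetylated oxygen O1 along with the pyridine ring, with O1 cis to C7 across C4-C3. Electronic energies in the gas phase, barriers from the reactant at its lowest located minimum; both levels on geometries from B3LYP-D3(BJ)/def2-SVP. The barrier of this step: 14.4 kcal/mol at B3LYP-D3(BJ)/def2-SVP; 15.1 kcal/mol at B3LYP-D3(BJ)/def2-TZVP; the move, +0.7 kcal/mol. Among the 160 steps of its class computed alike the median move is -0.1 kcal/mol; between -0.5 kcal/mol and +0.7 kcal/mol lie eight of ten: this step lies at the upper edge of that span. Between B3LYP-D3(BJ)/def2-SVP and B3LYP-D3(BJ)/def2-TZVP the class's median move is small, -0.1 kcal/mol: on a next step of this class computed alike it is the allowance that counts: 0.8 kcal/mol around the barrier at B3LYP-D3(BJ)/def2-SVP with the median added, as in eight of ten or more of these steps. On this step itself 14.4 kcal/mol with the median added gives 14.3 kcal/mol, 0.8 kcal/mol from the 15.1 kcal/mol at B3LYP-D3(BJ)/def2-TZVP: within that allowance.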